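How far along its path does the saddle point of this step lie, and where does that place the step among others of its class? At the reactant end of the path, where no bond has started to change, the molecule is an open chain of six carbons with a double bond at each end. The reaction as drawn is `F[C:1]([CH2:3][CH2:6][CH:7]=[CH2:5])=[CH2:4]>>F[C:1](=[CH2:3])[CH2:4][CH2:5][CH:7]=[CH2:6]`. The step drawn here, read from left to right, is a Cope rearrangement.

Read the reactant atom by atom. C4 is a terminal methylene carbon, doubly bonded to C1. C1 carries the fluorine and is joined by a single bond to C3. C3 and C6 are methylene carbons bonded to each other, and they form the saturated middle of the chain. C6 is joined to C7, a carbon with one hydrogen, and C7 is doubly bonded to the terminal methylene carbon C5. The double bonds C1-C4 and C5-C7 are thus separated by the two methylene carbons C3 and C6.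

One bond forms and one breaks. C5-C4 forms between the two terminal methylene carbons, and C6-C3 breaks between the two middle ones. Four further bonds change their order: C5-C7 drops to a single bond and C1-C4 drops to a single bond, while C7-C6 rises to a double bond and C3-C1 rises to a double bond. In the product, C3 is a terminal methylene carbon doubly bonded to C1, which keeps its fluorine. C4 and C5 are the bonded methylene carbons of the middle of the chain, and C6 is the terminal methylene carbon on C7. Erasing the labels leaves the same molecule on both sides.

The fluorine on C1 is the only substituent on the reacting atoms. C1 is bonded to C3, an end of the breaking bond, and to C4, an end of the forming bond. C7 holds the matching place on the other side, bonded to C6 and C5, and it bears a hydrogen. C3, C4, C5 and C6 each bear two hydrogens. At the saddle point the reacting atoms C1, C3, C6, C7, C5 and C4 form a ring of six atoms, a boat. How far have C5-C4 and C6-C3 come at that point?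

A bond's progress is the share made of its change in Wiberg bond order from end to end of the path; the energies, electronic, in the gas phase, at B3LYP-D3(BJ)/def2-SVP, count from the minimum at the reactant end of the path. This step's barrier is 38.3 kcal/mol and its reaction energy 0.0 kcal/mol. At the saddle point C5-C4 measures 2.16 Å (bond order 0.43) and C6-C3 measures 2.16 Å (bond order 0.43). The 509 steps of its class, computed alike, have a median of 49% for how far the two forming and breaking bonds have come at the saddle point, and eight of ten lie between 47% and 53%; here it is 50% on the mean: this step lies inside that span. Halved at the median of their reaction energies, -2.0 kcal/mol, these steps show a median of 48% at the saddle points of the half with the lower reaction energies and of 50% in the other half: in this class the bonds have come less far at the saddle points of the steps with the lower reaction energies; this step is of the half with the higher reaction energies. Three classes, computed alike and ordered by their median reaction energies, each with that median and, behind it, the median of how far the bonds have come at its saddle points: 65 steps of the kind a loss of carbon dioxide from a dioxazolone to an isocyanate (the Lossen type): -46.0 kcal/mol, 45%; 165 steps of the kind a hetero-Diels-Alder reaction of a heterodiene with an alkene: -29.0 kcal/mol, 35%; this step's own class, 509 steps: -2.0 kcal/mol, 49%. In this step's class the bonds have come within 4 points of the class's median in eight of ten or more of the steps: so much to allow for on a next step of the class; less far the lower that next step's reaction energy.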